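Read the groups off the drawn step, `CC[C:6]1=[CH:9][C@H:5](C)[O:8]1>>CC[C:6](/[CH:9]=[CH:5]/C)=[O:8]`. C6 carries an ethyl group, C5 carries a methyl group and a hydrogen, and C9 carries a hydrogen. O8 links C5 to C6. The drawn ring holds four atoms, three carbons and one oxygen.

As drawn, from left to right, this step is a four-electron ring opening of a 2H-oxete.

Which bonds change on the way to the product `C/[CH:5]=[CH:9]/[C:6](=[O:8])CC`, an open-chain ketone? O8-C5 breaks. O8-C6 rises to a double bond, C9-C5 rises to a double bond, and C6-C9 drops to a single bond.

How high is the saddle point between these two structures, and does one number describe it? What becomes of that height when the kind of energy changes, and what when the level changes? Energies are given in electronic energy at ωB97M-V/def2-TZVP//B3LYP-D3(BJ)/def2-SVP in the gas phase, unless something else is named, and a barrier is counted from the reactant at its lowest located minimum. In the calculation, the ring opening faces a 26.3 kcal/mol barrier in electronic energy above the reactant at its lowest located minimum at ωB97M-V/def2-TZVP//B3LYP-D3(BJ)/def2-SVP in the gas phase.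

What does the zero-point energy make of this figure? The same saddle point comes out with a 24.3 kcal/mol barrier in electronic energy with zero-point energy above the reactant at its lowest located minimum at ωB97M-V/def2-TZVP//B3LYP-D3(BJ)/def2-SVP in the gas phase.

And the enthalpy? Here the step has a 24.5 kcal/mol barrier in enthalpy above the reactant at its lowest located minimum at ωB97M-V/def2-TZVP//B3LYP-D3(BJ)/def2-SVP in the gas phase.

What, then, of the free energy? The free energy of activation is the difference in free energy between the saddle point and the reactant, the quantity that enters the rate of a step. The harmonic treatment yields a 23.6 kcal/mol barrier in free energy (harmonic, 1 atm) above the reactant at its lowest located minimum at ωB97M-V/def2-TZVP//B3LYP-D3(BJ)/def2-SVP in the gas phase.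

Does the handling of the low modes matter? Their separate treatment yields a 23.9 kcal/mol barrier in free energy (low modes after Grimme, 1 atm) above the reactant at its lowest located minimum at ωB97M-V/def2-TZVP//B3LYP-D3(BJ)/def2-SVP in the gas phase.

What does the standard state change? Moved to the other standard state, the two treatments show a 23.6 kcal/mol barrier in free energy (harmonic, 1 M) above the reactant at its lowest located minimum at ωB97M-V/def2-TZVP//B3LYP-D3(BJ)/def2-SVP in the gas phase and a 23.9 kcal/mol barrier in free energy (low modes after Grimme, 1 M) above the reactant at its lowest located minimum at ωB97M-V/def2-TZVP//B3LYP-D3(BJ)/def2-SVP in the gas phase.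

Now the level, on unchanged geometries: how far does the electronic barrier move? The barrier in electronic energy above the reactant at its lowest located minimum in the gas phase, always with the saddle point and the minima on both sides as optimised at B3LYP-D3(BJ)/def2-SVP, comes to 23.6 kcal/mol at B3LYP-D3(BJ)/def2-SVP, 26.0 kcal/mol at ωB97X-D/6-311+G(d,p), 26.5 kcal/mol at ωB97X-D/def2-TZVP and 26.3 kcal/mol at ωB97M-V/def2-TZVP. Counted against the level of the geometries, going from B3LYP-D3(BJ)/def2-SVP to ωB97X-D/6-311+G(d,p)//B3LYP-D3(BJ)/def2-SVP, in electronic energy in the gas phase, raises the barrier, counted from the reactant at its lowest located minimum, by 2.4 kcal/mol. Likewise, going from B3LYP-D3(BJ)/def2-SVP to ωB97X-D/def2-TZVP//B3LYP-D3(BJ)/def2-SVP, in electronic energy in the gas phase, raises the barrier, counted from the reactant at its lowest located minimum, by 2.8 kcal/mol.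

Where does the step lead? The step has a reaction energy in electronic energy between the minima at the two ends of the path at B3LYP-D3(BJ)/def2-SVP in the gas phase that comes to -26.7 kcal/mol. The step shows a reaction energy in electronic energy between the minima at the two ends of the path at ωB97M-V/def2-TZVP//B3LYP-D3(BJ)/def2-SVP in the gas phase that comes to -23.1 kcal/mol.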